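Let's start with what you can see in the drawing: `CC[C:7](=[CH2:6])[CH2:5][O:1][S@@:4](=O)c1ccccc1>>CC[C:7]([CH2:6][S:4](=O)(c1ccccc1)=[O:1])=[CH2:5]`. What sits on the reacting atoms? C5 is a methylene group, joined to O1 and to C7. C7 carries an ethyl group and, through its double bond, the methylene end C6. S4 carries O1, another oxygen and a phenyl ring.

The step drawn here, read from left to right, is a [2,3] rearrangement of an allyl sulfinate to an allyl sulfone.

Which bonds must change? C6-S4 forms and C5-O1 breaks. C7-C5 rises to a double bond, C6-C7 drops to a single bond, and O1-S4 rises to a double bond. At the saddle point, S4, O1, C5, C7 and C6 form a ring of five atoms. That saddle point and the minima on both sides were optimised at B3LYP-D3(BJ)/def2-SVP, and every other level here is a single point on those geometries.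

So what is open? How high is the barrier at each level, and how far does each number lie from the one at the level of the optimisation?

The setting, unless another is named: electronic energy, B3LYP-D3(BJ)/def2-SVP, the gas phase, with a barrier measured from the reactant at its lowest located minimum. Begin with the level that found the saddle point, where the calculation gives a barrier of 36.6 kcal/mol at B3LYP-D3(BJ)/def2-SVP in the gas phase, in electronic energy, above the reactant at its lowest located minimum. Take the same functional family next, and you find a barrier of 32.7 kcal/mol at B3LYP/6-31G(d)//B3LYP-D3(BJ)/def2-SVP in the gas phase, in electronic energy, above the reactant at its lowest located minimum. Keep that basis set and change the functional: here you meet a barrier of 43.0 kcal/mol at M06-2X/6-31G(d)//B3LYP-D3(BJ)/def2-SVP in the gas phase, in electronic energy, above the reactant at its lowest located minimum. What do the two remaining levels give? One comes to a barrier of 30.0 kcal/mol at PBE0-D3(BJ)/def2-TZVP//B3LYP-D3(BJ)/def2-SVP in the gas phase, in electronic energy, above the reactant at its lowest located minimum. The other yields a barrier of 35.3 kcal/mol at ωB97X-D/def2-TZVP//B3LYP-D3(BJ)/def2-SVP in the gas phase, in electronic energy, above the reactant at its lowest located minimum.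

Now the reaction energies, with the levels in the same order. You start from a reaction energy of 1.2 kcal/mol at B3LYP-D3(BJ)/def2-SVP in the gas phase, in electronic energy, between the reactant and the product, each at its lowest located minimum. Next stands a reaction energy of -2.1 kcal/mol at B3LYP/6-31G(d)//B3LYP-D3(BJ)/def2-SVP in the gas phase, in electronic energy, between the reactant and the product, each at its lowest located minimum. Then you have a reaction energy of -1.5 kcal/mol at M06-2X/6-31G(d)//B3LYP-D3(BJ)/def2-SVP in the gas phase, in electronic energy, between the reactant and the product, each at its lowest located minimum. The fourth entry is a reaction energy of -17.2 kcal/mol at PBE0-D3(BJ)/def2-TZVP//B3LYP-D3(BJ)/def2-SVP in the gas phase, in electronic energy, between the reactant and the product, each at its lowest located minimum. You close this series with a reaction energy of -15.4 kcal/mol at ωB97X-D/def2-TZVP//B3LYP-D3(BJ)/def2-SVP in the gas phase, in electronic energy, between the reactant and the product, each at its lowest located minimum.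

How large is each shift in the barrier? Take the single points in turn. For the opening one, in electronic energy in the gas phase, the change from B3LYP-D3(BJ)/def2-SVP to B3LYP/6-31G(d)//B3LYP-D3(BJ)/def2-SVP lowers the barrier, counted from the reactant at its lowest located minimum, by 3.9 kcal/mol. What about the next one? In electronic energy in the gas phase, the change from B3LYP-D3(BJ)/def2-SVP to M06-2X/6-31G(d)//B3LYP-D3(BJ)/def2-SVP raises the barrier, counted from the reactant at its lowest located minimum, by 6.4 kcal/mol. And the third? In electronic energy in the gas phase, the change from B3LYP-D3(BJ)/def2-SVP to PBE0-D3(BJ)/def2-TZVP//B3LYP-D3(BJ)/def2-SVP lowers the barrier, counted from the reactant at its lowest located minimum, by 6.6 kcal/mol. Finally, in electronic energy in the gas phase, the change from B3LYP-D3(BJ)/def2-SVP to ωB97X-D/def2-TZVP//B3LYP-D3(BJ)/def2-SVP lowers the barrier, counted from the reactant at its lowest located minimum, by 1.3 kcal/mol.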